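For the step `CC(C)[C:3](=[O:10])[CH:2]=[C:7]=[O:1].[CH2:6]=[O:9]>>CC(C)[C:3]1=[CH:2][C:7](=[O:1])[O:9][CH2:6][O:10]1`, which bonds change, where on the path does the transition state lie, and how high is the barrier?

C3 carries the isopropyl group and the carbonyl oxygen O10. Its neighbour C2 bears one hydrogen and links C3 to C7, the ketene carbon, which is double-bonded to O1. In formaldehyde, C6 bears two hydrogens and is double-bonded to O9. Two bonds form, O10-C6 and C7-O9. C3-C2 rises to a double bond, while O10-C3, C2-C7 and C6-O9 each drop to a single bond. The product as drawn holds a six-membered ring with two oxygen atoms in it. The step drawn here, read from left to right, is a [4+2] cycloaddition of an alpha-oxoketene with a carbonyl compound to a 1,3-dioxin-4-one.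

From the structures one would expect C7 to be strongly electrophilic, with the acyl group next to it adding to that. Formaldehyde would offer a nucleophilic O9 and an electrophilic C6. The forecaster reasoned that O9 should reach C7 first and that charge should spread onto O10. It reasoned that O10 should then swing in to capture C6. The forecaster expected a single transition state with no intermediate on the way. The forecaster judged that this transition state should be central. The forecaster expected the isopropyl group on C3 to stay out of the way, and it guessed a value for the barrier.

Barriers are counted from the complex of the two partners; unless something else is named they are given in electronic energy, in the gas phase, at B3LYP-D3(BJ)/def2-SVP. Charges are IAO charges and bond orders are Wiberg bond orders in the IAO basis.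

For the pairs O10-C6 and C7-O9, 25% into the stretch of the path in which the bonds change, the electronic energy at B3LYP-D3(BJ)/def2-SVP in the gas phase stands at 4.5 kcal/mol above the complex of the two partners; O10-C6 is 2.25 Å long (bond order 0.14), C7-O9 is 2.30 Å long (0.11).

Where does the transition state lie? The transition state comes at 34% of the stretch of the path in which the bonds change. The blind forecast that the transition state would be central does not hold: the two forming bonds have made 16% of their change in bond order at the transition state, on average: by that measure (under 40% early, over 60% late) it is early; where it lies on the way, in per cent of the stretch, is another measure. Turning to the sequence of the two new bonds, the blind forecast that C7-O9 would change before O10-C6 along the path stays open: the calculation does not settle it.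

How high is the transition state? The calculation gives a barrier in electronic energy above the complex of the two partners at ωB97M-V/def2-TZVP//B3LYP-D3(BJ)/def2-SVP in the gas phase that comes to 8.1 kcal/mol. The path itself has a barrier in electronic energy above the complex of the two partners at B3LYP-D3(BJ)/def2-SVP in the gas phase that comes to 4.6 kcal/mol. The blind forecast of 15.0 kcal/mol for the barrier in electronic energy above the complex of the two partners at B3LYP-D3(BJ)/def2-SVP in the gas phase lies 10.4 kcal/mol over the calculated value.

As for the shape of the path, the blind forecast that the path would run in one stage holds: along the path the bonds change in one stage.

Then, at O10-C6 and C7-O9, 51% into the stretch of the path in which the bonds change, the electronic energy at B3LYP-D3(BJ)/def2-SVP in the gas phase stands at 3.6 kcal/mol above the complex of the two partners; O10-C6 is 2.04 Å long (bond order 0.29), C7-O9 is 1.98 Å long (0.30).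

At 51% of that stretch the path is not yet at its end: the energy there lies 34.0 kcal/mol above the minimum at the product end of the path. The step shows a reaction energy in electronic energy between the minima at the two ends of the path at B3LYP-D3(BJ)/def2-SVP in the gas phase that comes to -30.4 kcal/mol.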